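Bonds to make and break, read off `CC(C)(C)/[CH:3]=[N+:5](/C)[O-:6].CC(=O)[C:4]#[CH:7]>>CC(=O)[C:4]1=[CH:7][O:6][N:5](C)[C@H:3]1C(C)(C)C`: two bonds form, C3-C4 and O6-C7, each joining an end of one molecule to an end of the other, C3-N5 drops to a single bond, and C4-C7 drops to a double bond. Nothing is cleaved outright in the drawing. On the left stands a nitrone: C3 is its carbon end, double-bonded to N5, and O6 is its oxygen end, singly bonded to N5. N5 carries the positive formal charge and O6 the negative one. N5 bears a methyl group. C3 bears one hydrogen and a tert-butyl group. The partner is a terminal alkyne: C7 is the terminal carbon and bears one hydrogen, and C4 is the substituted carbon, bearing an acetyl group directly. New in the product is a five-membered ring made of C3, C4, C7, O6 and N5, with no formal charges left on it. C3 now bears four different substituents and is drawn as a stereocentre.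

A card (the numbers of one class's reactions, counted together) of this reaction's class rests on 43 reactions that we have computed ourselves; each is, as drawn, a 1,3-dipolar cycloaddition of a nitrone to an alkyne; they all pair a nitrone with a terminal alkyne; the card takes, of each reaction, the path that bonds the substituted carbon of the alkyne to the carbon end of the dipole. The card's members are told apart by the group on the nitrone's carbon and the group on the triple bond; no other drawn feature differs among them. A barrier counts from the separated molecules; all energies are electronic, at ωB97M-V/def2-TZVP//B3LYP-D3(BJ)/def2-SVP in the gas phase. On the card the middle eight tenths of the barriers run from 7.8 kcal/mol to 16.5 kcal/mol, around a median of 9.8 kcal/mol. Estimating each member by the median of all the others gives a mean absolute error of 2.6 kcal/mol, and 53% of the members come out within two kcal/mol. This reaction's own estimate, made without it, is 9.8 kcal/mol. This reaction's calculated barrier is 9.8 kcal/mol. This barrier lies inside the span in which eight of ten of the card's barriers lie. Estimate and calculation agree to the tenth, where the card's mean error is 2.6 kcal/mol. At the saddle point, C3-C4 measures 2.22 Å to 2.32 Å in eight of ten of the card's reactions, 2.25 Å by the card's estimate and 2.43 Å in the calculation; O6-C7 measures 1.95 Å to 2.09 Å in eight of ten of the card's reactions, 2.02 Å by the card's estimate and 1.91 Å in the calculation.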